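`C[C:8](O[O:5][C:7](N)=O)=[O:3]`

Take this reaction and ask which bonds among C8, C7, O3 and O5 have to be made and broken: `C[C:8](O[O:5][C:7](N)=O)=[O:3]>>C[C:8]1([O:3][C:7](N)=O)O[O:5]1`. In this step, as in every member of its class, two carbon-oxygen bonds form, a carbon-oxygen bond breaks and a carbon-oxygen double bond becomes a single bond; the members are steps that start from one molecule, all from two public data sets and recomputed here. For the class it counts which bonds change and which of them share an atom, nothing else in the molecule; no member has more than 10 non-hydrogen atoms.

What are you looking at on the left? It is an open-chain peroxide. One peroxide oxygen, O5, carries C7, and the other, which has no label, carries C8. What sits on those two carbons? C8 bears a methyl group and the double-bonded O3, while C7 bears an amino group and a double-bonded oxygen of its own. Now name the changes, label by label. C8-O5 forms, and C7-O3 forms. C7-O5 breaks, and C8-O3 drops to a single bond. Count the changes at each atom, and you find that C8, C7, O3 and O5 each stand in two of the four bonds that change. What is new on the right? You see a three-membered ring of C8, O5 and the unlabelled oxygen. C8 now bears the methyl group and O3 beside its two ring oxygens, and O3 links C8 to C7, which makes a carbamate group on the ring carbon. And the reacting atoms at the saddle point? C8, O3, C7 and O5 form a ring of four atoms.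

Geometries from B3LYP-D3(BJ)/def2-SVP; on them electronic energies in the gas phase, barriers from the minimum at the reactant end of the path. At M06-2X/def2-TZVP this step's barrier is 67.9 kcal/mol, at ωB97M-V/def2-TZVP 64.8 kcal/mol: a move by -3.1 kcal/mol. Its class, 72 steps computed alike, has a median of -3.0 kcal/mol for that change, with eight of ten from -3.9 kcal/mol to -2.4 kcal/mol: this step lies inside that span. A next step of this class computed alike: its barrier at M06-2X/def2-TZVP plus the class's median, give or take 0.9 kcal/mol, is what to expect at ωB97M-V/def2-TZVP: it held in eight of ten or more of these steps. Left as it stands, this step's 67.9 kcal/mol at M06-2X/def2-TZVP lies 3.1 kcal/mol from its barrier at ωB97M-V/def2-TZVP; once the median is added the distance is 0.1 kcal/mol (the sum: 64.9 kcal/mol): within the allowance. The 72 steps counted include this step.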